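Bonds to make and break in `[CH:7]#[N+:3][CH2-:1].CC(C)C(=O)[CH:9]=[CH2:4]>>CC(C)C(=O)[C@H:9]1[CH:7]=[N:3][CH2:1][CH2:4]1`: C7-C9 and C1-C4 form, and none breaks. As drawn, from left to right, this step is a 1,3-dipolar cycloaddition of a nitrile ylide to an alkene. On the left stands the ylide, a three-atom chain: C7 carries one hydrogen and is triple-bonded to N3, which bears the formal positive charge, and N3 is singly bonded to C1, a methylene end with the formal negative charge. Its partner is isopropyl vinyl ketone: C4 is a terminal methylene, double-bonded to C9, and C9 carries one hydrogen and the carbonyl carbon, whose other substituent is the isopropyl group. On the right stands one neutral molecule, a five-membered ring of C9, C7, N3, C1 and C4. C9-C4 drops to a single bond. The carbon-nitrogen triple bond of the ylide is a carbon-nitrogen double bond in the ring, and both formal charges are gone. C1 and C4 are adjacent methylene groups, and C7, with its hydrogen, is the carbon of the imine. C9 is now a stereocentre, drawn as one configuration, with its hydrogen, the carbonyl carbon, C7 and C4 around it. Reaction energies are differences between the separate, relaxed molecules of the two sides; electronic energies in the gas phase are used throughout; only the level of the energy changes: the geometries are those of B3LYP-D3(BJ)/def2-SVP. This step's reaction energy is -69.3 kcal/mol at B3LYP-D3(BJ)/def2-SVP and -75.6 kcal/mol at ωB97M-V/def2-TZVP; that is a shift of -6.3 kcal/mol. Over 262 counted steps of this class, the shift has its median at -6.6 kcal/mol; -7.9 kcal/mol to -5.8 kcal/mol holds eight of ten; among those counted, this step lies inside that span. With a further step of this class in hand, the reaction energy at ωB97M-V/def2-TZVP is estimated as the one at B3LYP-D3(BJ)/def2-SVP less 6.6 kcal/mol, allowing 1.3 kcal/mol (how far the span above reaches from its median); such a margin covers the move from one level to the other and says nothing of the error left at the second. This step by the rule: -69.3 kcal/mol less 6.6 kcal/mol comes to -75.9 kcal/mol, against -75.6 kcal/mol at ωB97M-V/def2-TZVP, a gap of 0.3 kcal/mol, inside the margin.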